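The reactant `[O-:7][O+:8]=[C:9]1CCC(c2cccnc2)C[CH2:1]1` is a six-membered carbon ring that carries a pyridine ring and, on the ring carbon opposite, a carbonyl oxide group. That ring carbon is C9: it is double-bonded to O8, which bears a formal positive charge, and O8 is bonded to O7, which bears a formal negative charge. C1, a ring methylene next to C9, holds H1, the hydrogen that moves. The step as drawn is `c1cncc(C2CC[C:9](=[O+:8][O-:7])[CH2:1]C2)c1>>c1cncc([C@H]2CC[C:9]([O:8][OH:7])=[CH:1]C2)c1`. The step drawn here, read from left to right, is a 1,4-shift of a hydrogen from the syn alkyl group of a carbonyl oxide to its end oxygen. Comparing the two sides, H1-O7 is a new bond and H1-C1 is lost, while C1-C9 rises to a double bond and C9-O8 drops to a single bond. How high is the barrier for carrying H1 from C1 to O7? What number does the same saddle point receive when the energy method is exchanged on the same geometries? And how much energy separates the two ends of the path?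

For what follows, unless something else is named, an energy here is an electronic energy at ωB97M-V/def2-TZVP on geometries from B3LYP-D3(BJ)/def2-SVP in the gas phase and a barrier is counted from the minimum at the reactant end of the path. For this saddle point, the calculation finds a barrier of 14.8 kcal/mol at ωB97M-V/def2-TZVP//B3LYP-D3(BJ)/def2-SVP in the gas phase, in electronic energy, above the minimum at the reactant end of the path. Now the geometries stay fixed and the energy method is exchanged: one set of structures, the saddle point and the minima on both sides as optimised at B3LYP-D3(BJ)/def2-SVP, gives a barrier in electronic energy above the minimum at the reactant end of the path in the gas phase of 15.1 kcal/mol at B3LYP-D3(BJ)/def2-SVP, 16.8 kcal/mol at B3LYP-D3(BJ)/def2-TZVP, 14.9 kcal/mol at ωB97X-D/def2-SVP and 14.8 kcal/mol at ωB97M-V/def2-TZVP. Each of the next two comparisons starts from the level of the geometries. One stays within a single functional: going from B3LYP-D3(BJ)/def2-SVP to B3LYP-D3(BJ)/def2-TZVP//B3LYP-D3(BJ)/def2-SVP, in electronic energy in the gas phase, raises the barrier, counted from the minimum at the reactant end of the path, by 1.7 kcal/mol. The other keeps the basis set and exchanges the functional: going from B3LYP-D3(BJ)/def2-SVP to ωB97X-D/def2-SVP//B3LYP-D3(BJ)/def2-SVP, in electronic energy in the gas phase, moves the barrier, counted from the minimum at the reactant end of the path, by 0.2 kcal/mol: the two values count as about the same.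

Where does the step lead? The product `[OH:7][O:8][C:9]1=[CH:1]C[C@@H](c2cccnc2)CC1` has the former H1 on O7, and O8 links O7 to C9, which now shares the ring double bond with C1. The step has a reaction energy of -18.9 kcal/mol at B3LYP-D3(BJ)/def2-SVP in the gas phase, in electronic energy, between the minima at the two ends of the path. It also has a reaction energy of -21.3 kcal/mol at ωB97M-V/def2-TZVP//B3LYP-D3(BJ)/def2-SVP in the gas phase, in electronic energy, between the minima at the two ends of the path.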